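A: Start from the drawing. The reactant is `N#CC[C@H]1CN1`, with labels `N#CC[C@H:1]1C[NH:5]1`. It has a ring of three atoms: the carbon C1, a methylene carbon and the nitrogen N5. C1 carries the hydrogen H1 and a methylene arm that ends in a cyano group. N5 carries one hydrogen of its own.

B: And the product?

A: `N#CC[C-:1]1C[NH2+:5]1`. The former H1 now sits on N5, which is drawn with a positive formal charge and two hydrogens. C1 is drawn with a negative formal charge. The small ring and the cyano arm are drawn as they were.

B: Then two bonds change. Which are they?

A: C1-H1 breaks. N5-H1 forms. C1 and N5 are direct neighbours in the ring, so the hydrogen passes from one atom to the one next to it. At the transition state the reacting atoms C1, H1 and N5 form a ring of three atoms.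

B: Before computing this case, what can we lean on?

A: A set of related hydrogen shifts. What do the members share?

The members of the class share this much: N5-H1 forms, and C1-H1 breaks, from one reactant molecule, in the data set of Grambow, Pattanaik and Green, computed anew at B3LYP-D3(BJ)/def2-SVP. Nothing else is shared by rule. The numbers of the class are counted over 52 of the reactions of this class from the data set of Grambow, Pattanaik and Green that we have computed anew, drawn by lot, each with a path of our own that joins its two ends.

B: Geometry comes ahead of energy. How close is the hydrogen to nitrogen at those saddle points?

A: The count yields a median N5-H1 length of 1.18 Å at the transition states of the class, bracketed by a 10th-percentile N5-H1 length of 1.14 Å and a 90th-percentile N5-H1 length of 1.27 Å.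

B: And on the carbon side?

A: There the card has a median C1-H1 length of 1.39 Å.

B: What does that say for our molecule, and how did it turn out?

A: For the new bond, the class card's estimate of 1.18 Å for N5-H1 at the transition state, made without this reaction, came out 0.02 Å too short. For the old one, the class card's estimate of 1.39 Å for C1-H1 at the transition state, made without this reaction, came out 0.02 Å too long. The optimised saddle point of this reaction has 1.20 Å for N5-H1 and 1.37 Å for C1-H1 at the transition state.

B: Where along the path does that saddle point lie?

A: By the calculation's own measure, this is a central transition state.

B: Now the energies. What is the convention?

A: Throughout, barriers are counted from the minimum at the reactant end of the path; unless something else is named they are given in electronic energy, in the gas phase, at ωB97M-V/def2-TZVP//B3LYP-D3(BJ)/def2-SVP.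

B: Where is the anchor, then?

A: The card carries a median barrier of the class of 75.6 kcal/mol in electronic energy above the minimum at the reactant end of the path. Toward the bottom of the spread stands a 10th-percentile barrier of the class of 66.1 kcal/mol.

B: How was that turned into a figure for this reaction?

A: In the test, the class card's estimate of 75.7 kcal/mol for the barrier in electronic energy above the minimum at the reactant end of the path at ωB97M-V/def2-TZVP//B3LYP-D3(BJ)/def2-SVP in the gas phase, made without this reaction, came out 0.7 kcal/mol too high.

B: How good is such a figure over the sample?

A: The check over the sample returns a mean absolute error of 7.1 kcal/mol for the card's own estimate of the barrier in electronic energy (the median of the other members), each member left out in turn.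

B: And the case itself, barrier and product end?

A: For this hydrogen shift the calculation finds a 75.0 kcal/mol barrier in electronic energy above the minimum at the reactant end of the path at ωB97M-V/def2-TZVP//B3LYP-D3(BJ)/def2-SVP in the gas phase. The product with its two formal charges comes with a reaction energy of 45.1 kcal/mol in electronic energy between the minima at the two ends of the path at ωB97M-V/def2-TZVP//B3LYP-D3(BJ)/def2-SVP in the gas phase.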